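`C=[CH:5][C:8](=C)[CH:6](N)[CH:3]=[CH2:2]`

Start with what sits on the reacting atoms: C6 carries an amino group and one hydrogen, and C5 and C8 each carry a methylene end through a double bond, in the reaction `C=[CH:5][C:8](=C)[CH:6](N)[CH:3]=[CH2:2]>>C=[C:5]=[C:8]=C.N/[CH:6]=[CH:3]\[CH3:2]`. The bonds that change in this step: a carbon-hydrogen bond forms, a carbon-carbon bond breaks, a carbon-hydrogen bond breaks, two carbon-carbon single bonds become double bonds and a carbon-carbon double bond becomes a single bond; the members of its class, steps that start from one molecule, drawn from two public data sets and recomputed here, share this pattern. In the steps of one class the same bonds change and the same ones share an atom; the members have at most 10 non-hydrogen atoms.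

The reactant is one open chain with no ring in it. C5 and C8 are the two inner carbons of a diene unit, and C5 holds H5 as its only hydrogen. C8 bears no hydrogen; its third neighbour is C6, which links the diene unit to a vinyl group, with C3 as the inner carbon of that group and C2 as its methylene end. H5 moves from C5 to C2: the H5-C5 bond breaks and the C2-H5 bond forms. The C6-C8 bond breaks, which cuts the one molecule into two. The C5-C8 bond rises to a double bond, the C6-C3 bond rises to a double bond, and the C2-C3 bond drops to a single bond. At the saddle point the reacting atoms form a ring of six atoms. One product is a chain of four carbons with three double bonds in a row, with C5 and C8 as its two inner carbons, neither bearing a hydrogen. The other is an amine whose nitrogen stands on a double-bond carbon, C6, and its C2 is now a methyl group.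

Both barriers are electronic energies in the gas phase, counted from the minimum at the reactant end of the path, on geometries from B3LYP-D3(BJ)/def2-SVP. At B3LYP-D3(BJ)/def2-SVP this step's barrier is 67.4 kcal/mol, at ωB97M-V/def2-TZVP 77.5 kcal/mol: a move by +10.1 kcal/mol. Over 50 steps of the class, computed alike, that change has a median of +6.9 kcal/mol; its middle eight tenths run from +5.2 kcal/mol to +10.1 kcal/mol: this step lies at the upper edge of that span. What carries over to a next step computed alike is the barrier at B3LYP-D3(BJ)/def2-SVP plus the class's median, with an allowance of 3.2 kcal/mol, as an estimate of the barrier at ωB97M-V/def2-TZVP: the sum lay that near in eight of ten or more of the steps counted. If nothing is added, this step's barrier at B3LYP-D3(BJ)/def2-SVP is 10.1 kcal/mol off the one at ωB97M-V/def2-TZVP; with the median added the sum reads 74.3 kcal/mol and misses by 3.2 kcal/mol: within the allowance. The 50 steps counted include this step.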